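`C=C[C:2]#[N+:6][O-:3].CCO[C:9]#[CH:5]>>C=C[c:2]1[n:6][o:3][c:9](OCC)[cH:5]1`

`C=C[C:2]#[N+:6][O-:3].CC(C)(C)[C:9]#[CH:5]>>C=C[c:2]1[n:6][o:3][c:9](C(C)(C)C)[cH:5]1`

As drawn, from left to right, either reaction is a 1,3-dipolar cycloaddition of a nitrile oxide to an alkyne.

The nitrile oxide is the same molecule in the ethoxy member and in the tert-butyl member: a vinyl group on C2, a triple bond from C2 to N6, and a single bond from N6 to O3, with the formal plus charge on N6 and the formal minus charge on O3. The partner in each case is a terminal alkyne, with C5 carrying the hydrogen and C9 carrying the substituent, joined by the C5-C9 triple bond. The bond changes are shared by both members. C2-C5 forms and O3-C9 forms, and these two new bonds close a ring of five atoms: C2, N6, O3, C9 and C5. The triple bonds C2-N6 and C5-C9 each end up as ring bonds of the product, and the formal charges on N6 and O3 are gone. All atoms of both partners stay in the product. The one group that is changed stands on C9: an ethoxy group, bonded through its oxygen, in the ethoxy member, and a tert-butyl group, bonded through its quaternary carbon, in the tert-butyl member. That puts the change directly on an atom that gains a new bond. Each product is an isoxazole carrying the vinyl group on C2, a hydrogen on C5 and the member's group on C9.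

At 1.0 kcal/mol or less a gap counts as too close to call; the energies at both levels rest on the geometries optimised at B3LYP-D3(BJ)/def2-SVP; the barriers are given in electronic energy, in the gas phase; either member's barrier starts from the separated molecules. At B3LYP-D3(BJ)/def2-SVP the barrier is 7.1 kcal/mol for the ethoxy member and 9.0 kcal/mol for the tert-butyl member: the ethoxy member has the lower barrier, by 1.9 kcal/mol. At ωB97M-V/def2-TZVP one finds a barrier of 13.2 kcal/mol for the ethoxy member and of 14.0 kcal/mol for the tert-butyl member: 0.8 kcal/mol apart, and so too close to call. Going from B3LYP-D3(BJ)/def2-SVP to ωB97M-V/def2-TZVP, the barrier of the ethoxy member moves by +6.1 kcal/mol, that of the tert-butyl member by +5.0 kcal/mol; with its sign, as the tert-butyl member's barrier less the ethoxy member's, the gap reads +1.9 kcal/mol and then +0.8 kcal/mol: a move of 1.1 kcal/mol. Over 342 counted pairs, made of 234 reactions of this class, the sizes of the moves have these medians: 4.2 kcal/mol for a barrier, 0.3 kcal/mol for a gap; for eight of ten gaps the move is 0.9 kcal/mol or less; the order that is called at B3LYP-D3(BJ)/def2-SVP, in 180 pairs, stands at ωB97M-V/def2-TZVP in 155, is turned round in none and is too close to call in 25; this pair is one of those counted. If a further pair of this class is in question, what the gap is at B3LYP-D3(BJ)/def2-SVP serves as the estimate at ωB97M-V/def2-TZVP, and eight of ten stay within 0.9 kcal/mol of that; a single barrier is another matter: its median move, 4.2 kcal/mol, is at least twice the gap's, 0.3 kcal/mol; the 0.9 kcal/mol comes from the spread of the gaps' moves and says nothing of the error of either level. Worked on this pair: a move of 1.1 kcal/mol, beyond the allowance of 0.9 kcal/mol; the order of the two is called at B3LYP-D3(BJ)/def2-SVP and too close to call at ωB97M-V/def2-TZVP.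

How often such an estimate holds was counted on some computed cases of the class; for further cases it may hold less often.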